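I read the structures before anything else. The diene is `C=CC=C`, with labels `[CH2:8]=[CH:5][CH:4]=[CH2:9]`. Its ends C8 and C9 are plain methylene carbons, and C5 and C4 sit between them, each carrying only hydrogen. The partner is `C/C=C/C=O`, with labels `C/[CH:3]=[CH:7]/C=O`. Here C3 carries a methyl group and C7 carries the aldehyde group. The two groups stand trans across the double bond as drawn.

Now the product, `C[C@@H:3]1[CH2:8][CH:5]=[CH:4][CH2:9][C@H:7]1C=O`. It is a ring of six carbons with the methyl group and the aldehyde group on neighbouring carbons. I work out the bond changes. C8-C3 forms. C9-C7 forms. C8-C5 drops to a single bond, and C4-C9 drops to a single bond. C3-C7 drops to a single bond. C5-C4 rises to a double bond. That settles the bookkeeping.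

At the saddle point the reacting atoms form a ring of six atoms. The diene is s-cis there and the approach is exo. The saddle point and the minima on both sides were optimised at B3LYP-D3(BJ)/def2-SVP. Every other level is a single point on those geometries.

My questions are these. How high is the barrier at the geometry's own level? What does each of the other levels give for it? By how much does each one differ from the first?

I fix the convention before any energy: unless something else is named, an energy here is an electronic energy at B3LYP-D3(BJ)/def2-SVP in the gas phase, and a barrier is counted from the separated molecules.

I take all the barriers in one pass, one functional after another and one basis set after another: with the saddle point and the minima on both sides kept as optimised at B3LYP-D3(BJ)/def2-SVP, the barrier in electronic energy above the separated molecules in the gas phase comes to 12.9 kcal/mol at B3LYP-D3(BJ)/def2-SVP, 17.0 kcal/mol at B3LYP-D3(BJ)/def2-TZVP, 10.9 kcal/mol at PBE0-D3(BJ)/def2-SVP, 16.5 kcal/mol at ωB97X-D/def2-SVP and 20.4 kcal/mol at ωB97X-D/def2-TZVP.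

Next the reaction energies. The geometry's own level yields a reaction energy in electronic energy between the separate, relaxed molecules of the two sides at B3LYP-D3(BJ)/def2-SVP in the gas phase that comes to -40.9 kcal/mol. With the other basis set I get a reaction energy in electronic energy between the separate, relaxed molecules of the two sides at B3LYP-D3(BJ)/def2-TZVP//B3LYP-D3(BJ)/def2-SVP in the gas phase that comes to -32.4 kcal/mol. The next functional has a reaction energy in electronic energy between the separate, relaxed molecules of the two sides at PBE0-D3(BJ)/def2-SVP//B3LYP-D3(BJ)/def2-SVP in the gas phase that comes to -51.3 kcal/mol. Then comes a reaction energy in electronic energy between the separate, relaxed molecules of the two sides at ωB97X-D/def2-SVP//B3LYP-D3(BJ)/def2-SVP in the gas phase that comes to -49.2 kcal/mol. The final entry is a reaction energy in electronic energy between the separate, relaxed molecules of the two sides at ωB97X-D/def2-TZVP//B3LYP-D3(BJ)/def2-SVP in the gas phase that comes to -41.2 kcal/mol.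

Now the shifts of the barrier, in the same order. Going from B3LYP-D3(BJ)/def2-SVP to B3LYP-D3(BJ)/def2-TZVP//B3LYP-D3(BJ)/def2-SVP, in electronic energy in the gas phase, raises the barrier, counted from the separated molecules, by 4.2 kcal/mol. Going from B3LYP-D3(BJ)/def2-SVP to PBE0-D3(BJ)/def2-SVP//B3LYP-D3(BJ)/def2-SVP, in electronic energy in the gas phase, lowers the barrier, counted from the separated molecules, by 2.0 kcal/mol. Going from B3LYP-D3(BJ)/def2-SVP to ωB97X-D/def2-SVP//B3LYP-D3(BJ)/def2-SVP, in electronic energy in the gas phase, raises the barrier, counted from the separated molecules, by 3.6 kcal/mol. Going from B3LYP-D3(BJ)/def2-SVP to ωB97X-D/def2-TZVP//B3LYP-D3(BJ)/def2-SVP, in electronic energy in the gas phase, raises the barrier, counted from the separated molecules, by 7.5 kcal/mol.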